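`C[C:2]1=[CH:3][N:6]=[CH:8]N(O)C1`

One bond has to be made here: C2-C8 forms, tying the methyl-bearing carbon C2 to C8, the carbon that sits between N6 and the hydroxylamine nitrogen. Nothing is cut outright. The rest is a shuffle of double bonds along the chain C2, C3, N6, C8: C2-C3 drops to a single bond, C3-N6 rises to a double bond, and C8-N6 drops to a single bond. Written out, the step is `C[C:2]1=[CH:3][N:6]=[CH:8]N(O)C1>>C[C:2]12CN(O)[CH:8]1[N:6]=[CH:3]2`.

The starting material `C[C:2]1=[CH:3][N:6]=[CH:8]N(O)C1` is a six-membered ring holding two double bonds next to each other. The product `C[C:2]12[CH:3]=[N:6][CH:8]1N(O)C2` is a bicycle in which a pair of four-membered rings share the new bond. At the saddle point the reacting atoms C2, C3, N6 and C8 form a ring of four atoms. The saddle point and the minima on either side of it were optimised at B3LYP-D3(BJ)/def2-SVP; every other level named below is a single point on those geometries.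

As a bench chemist I want to know two things from such a result. How high is the barrier to this ring closure? And how much does the answer depend on the level that is asked?

A word on bookkeeping comes before any energy: unless something else is named, an energy here is an electronic energy at B3LYP-D3(BJ)/def2-SVP in the gas phase, and a barrier is counted from the minimum at the reactant end of the path.

The shifts come before the barriers, beginning with the same level stripped of its dispersion term. Set against B3LYP-D3(BJ)/def2-SVP, B3LYP/def2-SVP//B3LYP-D3(BJ)/def2-SVP moves the barrier, counted from the minimum at the reactant end of the path, by 0.5 kcal/mol, which counts as about the same, both in electronic energy in the gas phase. Next in line is the level with a different name and a triple-zeta basis set. Set against B3LYP-D3(BJ)/def2-SVP, M06-2X/def2-TZVP//B3LYP-D3(BJ)/def2-SVP lowers the barrier, counted from the minimum at the reactant end of the path, by 2.7 kcal/mol, both in electronic energy in the gas phase. The third level uses that same basis set. Set against B3LYP-D3(BJ)/def2-SVP, ωB97M-V/def2-TZVP//B3LYP-D3(BJ)/def2-SVP lowers the barrier, counted from the minimum at the reactant end of the path, by 5.4 kcal/mol, both in electronic energy in the gas phase.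

Now the barriers themselves, in the same order of levels. For the closure of C2-C8, on the geometries optimised at B3LYP-D3(BJ)/def2-SVP, the saddle point's and those of the minima on both sides, the barrier in electronic energy above the minimum at the reactant end of the path in the gas phase comes to 68.6 kcal/mol at B3LYP-D3(BJ)/def2-SVP, 68.0 kcal/mol at B3LYP/def2-SVP, 65.8 kcal/mol at M06-2X/def2-TZVP and 63.1 kcal/mol at ωB97M-V/def2-TZVP.

What does the bicyclic product cost relative to the starting ring? The geometry's own level yields a 47.3 kcal/mol reaction energy in electronic energy between the minima at the two ends of the path at B3LYP-D3(BJ)/def2-SVP in the gas phase. With the dispersion term left out the calculation has a 46.9 kcal/mol reaction energy in electronic energy between the minima at the two ends of the path at B3LYP/def2-SVP//B3LYP-D3(BJ)/def2-SVP in the gas phase. The next single point returns a 42.2 kcal/mol reaction energy in electronic energy between the minima at the two ends of the path at M06-2X/def2-TZVP//B3LYP-D3(BJ)/def2-SVP in the gas phase. The remaining level comes to a 38.6 kcal/mol reaction energy in electronic energy between the minima at the two ends of the path at ωB97M-V/def2-TZVP//B3LYP-D3(BJ)/def2-SVP in the gas phase.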